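`C=C(C(=O)OC)/[CH:4]=[CH:9]\[CH:6]=[CH:7]/[CH3:1]>>C=C(C(=O)OC)[CH2:4]/[CH:9]=[CH:6]\[CH:7]=[CH2:1]`
`C=C(F)/[CH:4]=[CH:9]\[CH:6]=[CH:7]/[CH3:1]>>C=C(F)[CH2:4]/[CH:9]=[CH:6]\[CH:7]=[CH2:1]`
As drawn, from left to right, either reaction is a [1,5]-sigmatropic hydrogen shift.

The single change between the two structures is one substituent: the methoxycarbonyl member carries a methoxycarbonyl group where the fluoro member carries a fluorine atom. Each reactant is an open-chain conjugated triene. Its labelled chain runs from the methyl carbon C1 through C7, C6 and C9 to C4. C4 is bonded to an unlabelled carbon that bears the varied substituent and, by a double bond, a terminal methylene. In both reactions the H1-C4 bond forms and the H1-C1 bond breaks, in the same step. Along the chain, C1-C7 rises to a double bond, C6-C9 rises to a double bond, C7-C6 drops to a single bond and C9-C4 drops to a single bond. The varied substituent stands on no labelled atom: its unlabelled carbon neighbours C4, an atom that gains a bond, and itself neither gains nor loses one. Each product holds a conjugated diene made up of C1, C7, C6 and C9, with a terminal methylene at C1. C4 is now a methylene carbon, and it links that diene to the unlabelled carbon, which keeps its substituent and its double bond.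

The zero of both barriers is the reactant at its lowest located minimum; both kinds of energy rest on the geometries computed at B3LYP-D3(BJ)/def2-SVP, and the harmonic frequencies are computed there too; the level B3LYP-D3(BJ)/def2-SVP and the gas phase apply to every barrier here; which barrier is the lower is said only for gaps over 1.0 kcal/mol; 298.15 K and 1 atm, ideal gas, are the conditions of the free energies. In electronic energy the calculation gives 37.1 kcal/mol for the methoxycarbonyl member and 40.0 kcal/mol for the fluoro member: the two lie 2.9 kcal/mol apart, and the methoxycarbonyl member has the lower barrier. For the methoxycarbonyl member the barrier in free energy is 35.4 kcal/mol, for the fluoro member it is 38.2 kcal/mol: the methoxycarbonyl member has the lower barrier, by 2.8 kcal/mol. The change from electronic energy to free energy moves the methoxycarbonyl member's barrier by -1.7 kcal/mol and the fluoro member's by -1.8 kcal/mol; the gap between the two, counted as the fluoro member's barrier less the methoxycarbonyl member's, changes from +2.9 kcal/mol to +2.8 kcal/mol, by 0.1 kcal/mol. Taking the counted pairs of the class together, 155 pairs of 114 reactions, the sizes of the moves have these medians: 1.7 kcal/mol for a barrier, 0.3 kcal/mol for a gap; for eight of ten gaps the move is 0.7 kcal/mol or less; among the 61 pairs with a called gap in electronic energy the order is the same in free energy for 56, the other way round for none and too close to call for 5; this pair is one of those counted. If a further pair of this class is in question, carry the gap over from electronic energy to free energy unchanged and allow 0.7 kcal/mol, which covers eight cases of ten; a single barrier is another matter: its median move, 1.7 kcal/mol, is at least twice the gap's, 0.3 kcal/mol; what is counted is what the change of the kind of energy does to a pair's gap, not the error of the harmonic treatment. The gap of this pair moves by 0.1 kcal/mol, which lies within the 0.7 kcal/mol that covers eight cases of ten; the pair's order holds: the methoxycarbonyl member has the lower barrier in electronic energy and in free energy.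

How often such an estimate holds was counted on some computed cases of the class; for further cases it may hold less often.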